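`Fc1c(F)c(F)c([C:5]2=[CH:4][CH2:7]S[CH2:9]2)c(F)c1F`

A: One bond has to form, H7-H9, and two have to break, H7-C7 and C9-H9: `Fc1c(F)c(F)c([C:5]2=[CH:4][CH2:7]S[CH2:9]2)c(F)c1F>>Fc1c(F)c(F)c(-[c:5]2[cH:4][cH:7]s[cH:9]2)c(F)c1F.[H][H]`. As drawn, from left to right, this step is a loss of dihydrogen from a five-membered ring (a 1,4-elimination across the ring).

B: What happens to the rest of the ring?

A: The two hydrogens leave from C7 and C9, the ring carbons on either side of sulfur. The pentafluorophenyl group stays on C5. C4-C5 drops to a single bond, and C7-C4 and C5-C9 rise to double bonds, as the product is drawn.

B: Where was the saddle point located? How high is the barrier, and how far does that number differ from level to level?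

A: The saddle point and the minima on both sides were optimised at B3LYP-D3(BJ)/def2-SVP, and every other level is a single point on those geometries. Here the level is B3LYP-D3(BJ)/def2-SVP in the gas phase, energies are told in electronic energy and a barrier is measured from the reactant at its lowest located minimum, save where something else is named. The calculation finds a barrier of 59.1 kcal/mol in electronic energy above the reactant at its lowest located minimum at B3LYP-D3(BJ)/def2-SVP in the gas phase.

B: And the single points, one functional after another?

A: The first of them gives a barrier of 65.7 kcal/mol in electronic energy above the reactant at its lowest located minimum at B3LYP/6-31G(d)//B3LYP-D3(BJ)/def2-SVP in the gas phase.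

B: Then the next name, on two basis sets?

A: On the first basis set there is a barrier of 58.9 kcal/mol in electronic energy above the reactant at its lowest located minimum at PBE0-D3(BJ)/def2-SVP//B3LYP-D3(BJ)/def2-SVP in the gas phase. On the second comes a barrier of 58.4 kcal/mol in electronic energy above the reactant at its lowest located minimum at PBE0-D3(BJ)/def2-TZVP//B3LYP-D3(BJ)/def2-SVP in the gas phase.

B: What of the two remaining functionals?

A: One yields a barrier of 64.8 kcal/mol in electronic energy above the reactant at its lowest located minimum at M06-2X/6-311+G(d,p)//B3LYP-D3(BJ)/def2-SVP in the gas phase. The other yields a barrier of 62.4 kcal/mol in electronic energy above the reactant at its lowest located minimum at ωB97M-V/def2-TZVP//B3LYP-D3(BJ)/def2-SVP in the gas phase.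

B: What separates the two ends of the step?

A: Starting again from the geometry's own level, there is a 14.6 kcal/mol reaction energy in electronic energy between the separate, relaxed molecules of the two sides at B3LYP-D3(BJ)/def2-SVP in the gas phase. The single points open with a 15.7 kcal/mol reaction energy in electronic energy between the separate, relaxed molecules of the two sides at B3LYP/6-31G(d)//B3LYP-D3(BJ)/def2-SVP in the gas phase. Next comes an 18.1 kcal/mol reaction energy in electronic energy between the separate, relaxed molecules of the two sides at PBE0-D3(BJ)/def2-SVP//B3LYP-D3(BJ)/def2-SVP in the gas phase, then a 15.4 kcal/mol reaction energy in electronic energy between the separate, relaxed molecules of the two sides at PBE0-D3(BJ)/def2-TZVP//B3LYP-D3(BJ)/def2-SVP in the gas phase. The remaining two are a 16.3 kcal/mol reaction energy in electronic energy between the separate, relaxed molecules of the two sides at M06-2X/6-311+G(d,p)//B3LYP-D3(BJ)/def2-SVP in the gas phase and a 14.9 kcal/mol reaction energy in electronic energy between the separate, relaxed molecules of the two sides at ωB97M-V/def2-TZVP//B3LYP-D3(BJ)/def2-SVP in the gas phase.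

B: Now each barrier against the geometry's own level, in the same sequence.

A: Going from B3LYP-D3(BJ)/def2-SVP to B3LYP/6-31G(d)//B3LYP-D3(BJ)/def2-SVP, in electronic energy in the gas phase, raises the barrier, counted from the reactant at its lowest located minimum, by 6.6 kcal/mol.

B: And on the two basis sets?

A: Going from B3LYP-D3(BJ)/def2-SVP to PBE0-D3(BJ)/def2-SVP//B3LYP-D3(BJ)/def2-SVP, in electronic energy in the gas phase, moves the barrier, counted from the reactant at its lowest located minimum, by 0.2 kcal/mol: the two values count as about the same. Going from B3LYP-D3(BJ)/def2-SVP to PBE0-D3(BJ)/def2-TZVP//B3LYP-D3(BJ)/def2-SVP, in electronic energy in the gas phase, moves the barrier, counted from the reactant at its lowest located minimum, by 0.7 kcal/mol: the two values count as about the same.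

B: The last two?

A: Going from B3LYP-D3(BJ)/def2-SVP to M06-2X/6-311+G(d,p)//B3LYP-D3(BJ)/def2-SVP, in electronic energy in the gas phase, raises the barrier, counted from the reactant at its lowest located minimum, by 5.7 kcal/mol. Going from B3LYP-D3(BJ)/def2-SVP to ωB97M-V/def2-TZVP//B3LYP-D3(BJ)/def2-SVP, in electronic energy in the gas phase, raises the barrier, counted from the reactant at its lowest located minimum, by 3.3 kcal/mol.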